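In `O=Cc1cccc([C:7]#[N+:5][S-:9])c1.C[CH:8]=[CH2:3]>>C[C@@H:8]1[S:9][N:5]=[C:7](c2cccc(C=O)c2)[CH2:3]1`, C7 carries a benzene ring with a formyl group in the meta position, C8 carries a methyl group and a hydrogen, and C3 is a methylene end. As drawn, from left to right, this step is a 1,3-dipolar cycloaddition of a nitrile sulfide to an alkene.

What stands on the left? One molecule is the nitrile sulfide, a chain of three atoms, C7, N5 and S9, with a triple bond C7-N5, a positive formal charge on N5 and a negative formal charge on S9. The other molecule is propene, with its double bond C3-C8.

What stands on the right? There is one molecule, a five-membered ring of C3, C7, N5, S9 and C8 with no formal charges. C8 is drawn as a stereocentre with a single configuration.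

Which bonds are new? C7-C3 forms between the carbon end of the chain and the methylene end of propene. S9-C8 forms between the sulfur end of the chain and the carbon that bears the methyl group.

Which bonds are gone? No bond breaks as drawn. C3-C8 drops to a single bond, and C7-N5 drops to a double bond.

One set of geometries, optimised at B3LYP-D3(BJ)/def2-SVP, serves both levels; the comparison is of electronic energies in the gas phase; by reaction energy is meant the difference between the separate, relaxed molecules of the two sides. At B3LYP-D3(BJ)/def2-SVP this step's reaction energy is -47.0 kcal/mol; at B3LYP-D3(BJ)/def2-TZVP it is -43.6 kcal/mol; the shift is +3.4 kcal/mol. In this class, with 792 steps counted, shifts run from +2.7 kcal/mol to +4.7 kcal/mol in eight cases of ten, with a median of +3.6 kcal/mol; among those counted, this step lies inside that span. For a further step of this class, the estimate of the reaction energy at B3LYP-D3(BJ)/def2-TZVP is the value at B3LYP-D3(BJ)/def2-SVP plus 3.6 kcal/mol, allowing 1.1 kcal/mol, that span's farthest reach from its median; such a margin covers the move from one level to the other and says nothing of the error left at the second. Worked on this step, -47.0 kcal/mol plus 3.6 kcal/mol makes -43.4 kcal/mol; at B3LYP-D3(BJ)/def2-TZVP the calculation gives -43.6 kcal/mol; 0.2 kcal/mol apart, inside the margin. For steps of this kind the more reliable ωB97M-V/def2-TZVP puts the reaction energy about 11 kcal/mol lower than B3LYP-D3(BJ)/def2-TZVP does, which would make it about -55 kcal/mol for this step.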